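The forecaster thought first of the charges drawn in `O=C1CC[N+:1](=[CH2:5])[N-:9]1.CC(C)[C:6]#[CH:8]>>CC(C)[C:6]1=[CH:8][CH2:5][N:1]2CCC(=O)[N:9]21`. N1 carries the positive charge and bears the methylene carbon C5, while N9 next to it carries the negative charge. As drawn, from left to right, this step is a 1,3-dipolar cycloaddition of an azomethine imine to an alkyne. Partner A is `[CH2:5]=[N+:1]1CCC(=O)[N-:9]1`, which bears N1, C5 and N9, and partner B is `[CH:8]#[C:6]C(C)C`, which bears C6 and C8. The triple bond of partner B ends in C8, which bears hydrogen, and in C6, which bears the isopropyl group. Two bonds form, C5-C8 and N9-C6. The product is a pair of five-membered rings that share the nitrogen-nitrogen bond.

What would a reader of these structures make of the two ends? The forecaster reasoned that N9 should be the nucleophilic end of the dipole and C5 the electrophilic end. It expected the empty orbital to sit mainly on C5. The forecaster thought that the filled orbital of the triple bond would be largest at C8 and would meet C5 most strongly. It expected the forming C5-C8 bond to be further along than the forming N9-C6 bond. The forecaster expected the isopropyl group on C6 to keep N9 at a greater distance and to add to the barrier. The forecaster reasoned that trading two pi bonds for two sigma bonds should make the step strongly exothermic. It concluded that the transition state should be early, with both forming bonds still long. The forecaster judged that a barrier and the two distances could be named from this alone.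

What has to be known before any of this can be tested? A saddle point has to lie between the two sides, and the calculation locates one with a single imaginary frequency of 378i cm-1. Next, how long are the bonds in the making? The optimised structure has C5-C8 measuring 2.14 Å at the transition state. The forecast of 2.18 Å for C5-C8 was 0.04 Å too long, which counts as a hit. At the other pair of atoms the structure shows N9-C6 measuring 2.42 Å. On that distance, the forecast of 2.42 Å for N9-C6 was exactly right, which counts as a hit. A distance means little without a yardstick, so what do these bonds reach once they are made? The path closes with C5-C8 measuring 1.51 Å at the product end of the path and N9-C6 measuring 1.40 Å.

Geometry is one question and height is another. What must be paid, and what comes back? Here the level is ωB97M-V/def2-TZVP//B3LYP-D3(BJ)/def2-SVP in the gas phase, energies are told in electronic energy and a barrier is measured from the separated molecules, save where something else is named. Over the whole step the calculation arrives at a -60.8 kcal/mol reaction energy in electronic energy between the separate, relaxed molecules of the two sides at ωB97M-V/def2-TZVP//B3LYP-D3(BJ)/def2-SVP in the gas phase. That figure leaves the climb open. What is the climb built from? It can be split into the cost of bending each partner and the interaction of the two bent partners. The 11.5 kcal/mol of electronic energy to distort partner A, the 9.5 kcal/mol of electronic energy to distort partner B and the electronic interaction energy of -18.3 kcal/mol between them add up to the barrier of 2.7 kcal/mol in electronic energy above the separated molecules at B3LYP-D3(BJ)/def2-SVP in the gas phase. Which partner pays the larger bill? The electronic distortion energy of partner B at B3LYP-D3(BJ)/def2-SVP in the gas phase, 9.5 kcal/mol, is smaller than that of partner A, 11.5 kcal/mol. One further figure remains for the height itself. The calculation arrives there at a barrier of 7.8 kcal/mol in electronic energy above the separated molecules at ωB97M-V/def2-TZVP//B3LYP-D3(BJ)/def2-SVP in the gas phase. The blind forecast of 18.0 kcal/mol for the barrier in electronic energy above the separated molecules at ωB97M-V/def2-TZVP//B3LYP-D3(BJ)/def2-SVP in the gas phase was 10.2 kcal/mol too high.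

The remaining question is how far the bonds have come at the saddle point, and that needs a measure other than distance. The bond orders are of Wiberg's kind, in the IAO basis and the charges are IAO charges, at B3LYP-D3(BJ)/def2-SVP. Has charge passed between the partners on the way there? The structure holds a net charge of -0.01 e on partner A at the transition state and a net charge of 0.01 e on partner B at the transition state. What of the bonds in the making? The transition state holds a bond order of 0.36 for C5-C8 at the transition state and a bond order of 0.20 for N9-C6. And the multiple bonds of the two partners? Here the structure has a bond order of 1.40 for C5-N1 and a bond order of 2.51 for C8-C6. Does the path halt anywhere on its way? Along the path the bonds change in one stage. Which bond carries the motion at the saddle point? Of the stretching of the two forming bonds in the imaginary mode, C5-C8 makes up 78%, and of the stretching of the two forming bonds in the imaginary mode, N9-C6 makes up 22%. Counted as progress, C5-C8 stands at 35% of its change in bond order at the transition state, and N9-C6 stands at 19% of its change in bond order. On average the two forming bonds stand at 27% of their change in bond order. Where does that leave the saddle point on the path? The blind forecast that the transition state would be early holds: the transition state is early.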